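Bonds to make and break, read off `C[C:4](=O)[C@@:8]1(C)[CH:9]=[CH:1][C:6](C)=[CH:2]1>>C[C:4](=O)[C@@H:9]1[C:8](C)=[CH:2][C:6](C)=[CH:1]1`: C4-C9 is the new bond, C4-C8 is the one lost. The step drawn here, read from left to right, is a [1,5]-sigmatropic shift of an acyl group around a cyclopentadiene ring.

Reactant first, for later me. It is a five-carbon ring, and going round it the atoms are C8, C9, C1, C6 and C2, with C8-C2 closing the loop. C8 is the one saturated ring carbon, and it is quaternary: beyond its two ring neighbours, C9 and C2, it carries a methyl group and the acetyl group. C4 is the carbonyl carbon of that acetyl group, bonded to C8, to the carbonyl oxygen and to a methyl group of its own. Drawn double in the ring are C9-C1 and C6-C2. C6 bears the second methyl group on the ring, while C9, C1 and C2 each bear one hydrogen. C8 is a stereocentre. C9 is a direct ring neighbour of C8, so C4 ends up one ring position along from where it starts.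

The ring bonds have to shift with it. C9-C1 drops to a single bond and C6-C2 drops to a single bond, while C8-C2 rises to a double bond and C1-C6 rises to a double bond. The product is again a five-membered ring with two double bonds. C9 is now the saturated ring carbon and the stereocentre, bearing one hydrogen and the acetyl group, and C8 is a doubly bonded ring carbon bearing just its methyl group.

Geometries from B3LYP-D3(BJ)/def2-SVP; on them electronic energies in the gas phase, barriers from the reactant at its lowest located minimum. Between B3LYP-D3(BJ)/def2-SVP and B3LYP-D3(BJ)/def2-TZVP this step's barrier moves by +0.2 kcal/mol: from 27.2 kcal/mol to 27.4 kcal/mol. Eight of ten of the 60 steps of its class computed alike show a move between -0.4 kcal/mol and +1.1 kcal/mol, with a median of +0.3 kcal/mol: this step lies inside that span. A small median move, +0.3 kcal/mol: on a next step of this class computed alike allow for 0.8 kcal/mol around the barrier at B3LYP-D3(BJ)/def2-SVP with the median added: so near the sum came to the barrier at B3LYP-D3(BJ)/def2-TZVP in eight of ten or more of these steps. For this step the sum is 27.5 kcal/mol and the barrier at B3LYP-D3(BJ)/def2-TZVP 27.4 kcal/mol: 0.1 kcal/mol apart, within the allowance.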